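`C1CCC([C@@H:5]([CH:1]=[CH2:8])[S:7][C:4]#[N:2])C1>>C1CCC(/[CH:5]=[CH:1]/[CH2:8][N:2]=[C:4]=[S:7])C1`

`COc1ccc([C@H:5]([CH:1]=[CH2:8])[S:7][C:4]#[N:2])cc1>>COc1ccc(/[CH:5]=[CH:1]/[CH2:8][N:2]=[C:4]=[S:7])cc1`

The two reactions shown share their class: either one, taken from left to right as drawn, is a [3,3]-sigmatropic rearrangement of an allylic cyanate or thiocyanate to an isocyanate or isothiocyanate.

Same in both the cyclopentyl member and the 4-methoxyphenyl member: the labelled chain of C5, C1, C8, S7, C4 and N2, and the bonds it changes. Left-hand side, each member: C5 is a saturated carbon carrying one hydrogen, the changed group, S7 and C1. C1 is double-bonded to C8, a terminal methylene carbon. S7 carries the thiocyanate carbon C4, and C4 is triple-bonded to N2. Right-hand side, each member: an isothiocyanate, with N2 attached to C8 and the chain N2, C4, S7 drawn with two double bonds. C8 is now a methylene carbon between N2 and C1.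

The right-hand side has the new bond N2-C8; S7-C5 is gone. C1-C8 drops to a single bond. C5-C1 rises to a double bond, and so does C4-S7. N2-C4 is triple on the left-hand side and double on the right-hand side.

The changed group sits directly on C5, on both sides, so it is on an atom whose bonds change. In the cyclopentyl member, C5 is attached to a carbon of a saturated five-membered ring. In the 4-methoxyphenyl member, C5 is attached to a benzene ring carbon, with the methoxy group para to that carbon.

Lower means more negative or less positive, and a lower member is named only where the two differ by more than 1.0 kcal/mol; the reaction energies compared are electronic ones, for the gas phase; the same structures, those optimised at B3LYP-D3(BJ)/def2-SVP, are used at both levels; a reaction energy is, for both members, the difference between the reactant and the product, each at its lowest located minimum, left-hand side subtracted from right-hand side.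

The cyclopentyl member has a reaction energy of -12.3 kcal/mol at B3LYP-D3(BJ)/def2-SVP, the 4-methoxyphenyl member one of -16.7 kcal/mol; the two differ by 4.4 kcal/mol, with the 4-methoxyphenyl member the lower.

At B3LYP-D3(BJ)/def2-TZVP, -8.1 kcal/mol is computed as the reaction energy of the cyclopentyl member, -11.3 kcal/mol as that of the 4-methoxyphenyl member, so that the 4-methoxyphenyl member lies 3.2 kcal/mol lower.

The difference, the 4-methoxyphenyl member's reaction energy less the cyclopentyl member's, is what a formal exchange would cost or give: the 4-methoxyphenyl member's reaction forwards together with the cyclopentyl member's backwards.

The step from B3LYP-D3(BJ)/def2-SVP to B3LYP-D3(BJ)/def2-TZVP changes the reaction energy of the cyclopentyl member by +4.2 kcal/mol and that of the 4-methoxyphenyl member by +5.4 kcal/mol: the difference goes from -4.4 kcal/mol to -3.2 kcal/mol, a change of 1.2 kcal/mol.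

Within the class (206 counted pairs from 148 reactions), a pair's difference changes by a median of 0.4 kcal/mol, against 2.3 kcal/mol for a reaction energy alone, both as sizes; in eight pairs out of ten the change is 0.8 kcal/mol or less; a lower member can be named at B3LYP-D3(BJ)/def2-SVP in 152 pairs: at B3LYP-D3(BJ)/def2-TZVP the same member is lower in 145, the other in none, and the call is too close in 7; this pair was itself counted.

For a pair of the class that was not counted, carry the difference at B3LYP-D3(BJ)/def2-SVP over unchanged; eight times out of ten the difference at B3LYP-D3(BJ)/def2-TZVP lies within 0.8 kcal/mol of that; of the 152 ranked pairs the ranking survives in 145; the 0.4 kcal/mol of a difference compares with 2.3 kcal/mol for a reaction energy on its own: at least double; agreement between the two settings is counted; the accuracy of either level is a separate matter.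

In this pair the difference changes by 1.2 kcal/mol, outside the rule's 0.8 kcal/mol; and the 4-methoxyphenyl member keeps the lower reaction energy from B3LYP-D3(BJ)/def2-SVP to B3LYP-D3(BJ)/def2-TZVP.

How often such an estimate holds was counted on some computed cases of the class; for further cases it may hold less often.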